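Let us start with what is drawn. Our reactant is `N#Cc1ccc([CH2:2]/[CH:3]=[CH:8]\[CH:6]=[CH2:9])cc1`. C2 is a methylene carbon. On one side it carries a benzene ring with a cyano group at the para position; on the other it is bonded to C3, where a diene begins. The diene runs C3, C8, C6, C9, with a double bond from C3 to C8, a single bond from C8 to C6 and a double bond from C6 to C9. C9 is a terminal methylene end. H2 is one of the hydrogens on C2.

What has to happen? H2 leaves C2 and arrives at C9, at the other end of the five-carbon chain. H2-C2 breaks and H2-C9 forms. The chain redraws itself around that move. C2-C3 rises to a double bond, and C3-C8 drops to a single bond. C8-C6 rises to a double bond, and C6-C9 drops to a single bond. C9 ends as a methyl group, and the new diene now starts at the carbon that carries the ring.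

Now the fork. The list of changing bonds is identical on both branches, and what we can tell them apart by is the name taken from the product's double bonds. The ZZ-alkenes path is `N#Cc1ccc([CH2:2]/[CH:3]=[CH:8]\[CH:6]=[CH2:9])cc1>>N#Cc1ccc(/[CH:2]=[CH:3]\[CH:8]=[CH:6]/[CH3:9])cc1` and ends at `C/C=C\C=C/c1ccc(C#N)cc1`. The EZ-alkenes path is `N#Cc1ccc([CH2:2]/[CH:3]=[CH:8]\[CH:6]=[CH2:9])cc1>>N#Cc1ccc(/[CH:2]=[CH:3]/[CH:8]=[CH:6]\[CH3:9])cc1` and ends at `C/C=C\C=C\c1ccc(C#N)cc1`. Reading the two drawings side by side, the double bond next to the methyl group has the same descriptor in both products, and the one next to the ring is drawn differently.

We write three questions on the board. How far has the hydrogen travelled at each saddle point? How high is each barrier from the common reactant? Where do the two products lie in energy?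

We take the hydrogen to begin with, and we need a yardstick: the bond orders are of Wiberg's kind, in the IAO basis, at B3LYP-D3(BJ)/def2-SVP. On the ZZ branch we ask which of the two bonds to H2 has changed further, and at the ZZ-alkenes transition state, H2-C2 and H2-C9 are about equally far along. We put the same question to the other branch, where H2-C2 and H2-C9 are about equally far along at the EZ-alkenes transition state. As for the place of each saddle point along its path, the transition state is central in both paths. Setting the two branches side by side on these measures, the two paths are about the same in the mean share of their change in bond order that the two forming and breaking bonds have made, the share of its change in bond order that H2-C9 has made, the share of its change in bond order that H2-C2 has made and the synchronicity, all at the transition state.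

Now the energies, with one convention for the whole board: what follows is electronic energy at ωB97M-V/def2-TZVP on geometries from B3LYP-D3(BJ)/def2-SVP in the gas phase wherever nothing else is named, with each barrier counted from the reactant at its lowest located minimum. For the heights from the common reactant, the calculation finds that going from the EZ-alkenes path to the ZZ-alkenes path raises the barrier in electronic energy above the reactant at its lowest located minimum at ωB97M-V/def2-TZVP//B3LYP-D3(BJ)/def2-SVP in the gas phase by 2.3 kcal/mol, from 35.3 kcal/mol to 37.6 kcal/mol. The verdict on these numbers is that the EZ-alkenes path is favoured over the ZZ-alkenes path, of the paths computed.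

What about the other side of the hill? In the computed product energies, the reaction energy in electronic energy between the separate, relaxed molecules of the two sides at ωB97M-V/def2-TZVP//B3LYP-D3(BJ)/def2-SVP in the gas phase on the ZZ-alkenes path, -2.3 kcal/mol, is higher than that on the EZ-alkenes path, -4.6 kcal/mol.

One question is left on the board: what do the barriers look like at the level used for the geometries themselves? There, the barrier in electronic energy above the reactant at its lowest located minimum at B3LYP-D3(BJ)/def2-SVP in the gas phase on the EZ-alkenes path, 30.8 kcal/mol, is lower than that on the ZZ-alkenes path, 33.1 kcal/mol.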